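`C[CH2:7][OH:4].FC(F)[C:9](c1ccncc1)=[O:3]>>C[CH:7]=[O:4].FC(F)[C@H:9](c1ccncc1)[OH:3]`

`C[CH2:7][OH:4].FC(F)[C:9](C1OCCO1)=[O:3]>>C[CH:7]=[O:4].FC(F)[C@@H:9](C1OCCO1)[OH:3]`

Taken from left to right as drawn, the one reaction is an uncatalysed transfer of two hydrogens from an alcohol to a carbonyl group and so is the other.

One group is changed between the two reactions: the group on C9. In the 4-pyridyl member, C9 carries a six-membered ring with one nitrogen, attached through the ring carbon opposite that nitrogen. In the 1,3-dioxolan-2-yl member, C9 carries a five-membered ring, attached through the ring carbon between the two ring oxygens. On the left-hand side of each reaction stand ethanol and a ketone: its carbonyl carbon C9 is double-bonded to O3 and bears a difluoromethyl group as well as the changed group. On the right-hand side stand acetaldehyde and a secondary alcohol. The right-hand side has two bonds that the left-hand side lacks, H7-C9 and H4-O3, and H7-C7 and O4-H4 are lost. C7-O4 rises to a double bond, and C9-O3 drops to a single bond. The changed group sits directly on C9, an atom whose bonds change, on both sides: in the ketone it stands beside the carbonyl oxygen O3, and in the alcohol it shares C9 with the former H7 and the hydroxyl oxygen O3. The atoms C7 and O4 belong to the other molecule on both sides.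

Structures are not part of the comparison: reactants and products are those optimised at B3LYP-D3(BJ)/def2-SVP for both levels; right-hand side less left-hand side, taken between the separate, relaxed molecules of the two sides: that is either member's reaction energy; a difference of 1.0 kcal/mol or less is too close to call; above that, the lower reaction energy is the more negative or less positive one; what is compared throughout is the electronic reaction energy in the gas phase. The 4-pyridyl member has a reaction energy of -3.5 kcal/mol at B3LYP-D3(BJ)/def2-SVP, the 1,3-dioxolan-2-yl member one of -10.5 kcal/mol; the 1,3-dioxolan-2-yl member's reaction energy is the lower of the two, by 7.0 kcal/mol. The reaction energies at ωB97M-V/def2-TZVP are -4.6 kcal/mol (the 4-pyridyl member) and -10.1 kcal/mol (the 1,3-dioxolan-2-yl member), so that the 1,3-dioxolan-2-yl member lies 5.5 kcal/mol lower. Subtracting the 4-pyridyl member's reaction energy from the 1,3-dioxolan-2-yl member's gives the energy of a formal exchange: the 1,3-dioxolan-2-yl member's reaction forwards, the 4-pyridyl member's backwards. Putting ωB97M-V/def2-TZVP in place of B3LYP-D3(BJ)/def2-SVP shifts the 4-pyridyl member's reaction energy by -1.1 kcal/mol and the 1,3-dioxolan-2-yl member's by +0.4 kcal/mol; the difference reads -7.0 kcal/mol at B3LYP-D3(BJ)/def2-SVP and -5.5 kcal/mol at ωB97M-V/def2-TZVP and so changes by 1.5 kcal/mol. From 225 reactions of this class 249 pairs were formed and counted: one reaction energy shifts by 0.6 kcal/mol and a pair's difference by 0.5 kcal/mol (median sizes); in eight pairs out of ten the difference changes by 1.2 kcal/mol at most; a lower member is named at B3LYP-D3(BJ)/def2-SVP in 157 pairs; at ωB97M-V/def2-TZVP that member stays lower in 139, gives way in none, and the call is too close in 18; this pair is part of that count. If the pair is a new one of this class, estimate the difference at ωB97M-V/def2-TZVP by the one at B3LYP-D3(BJ)/def2-SVP; eight times out of ten the two lie within 1.2 kcal/mol; in 139 of the 157 ranked pairs the lower member stays the same; the 0.5 kcal/mol of a difference compares with 0.6 kcal/mol for a reaction energy on its own: larger, though not double; agreement between the two settings is counted; the accuracy of either level is a separate matter. This pair: a change of 1.5 kcal/mol in the difference, outside the 1.2 kcal/mol that covers eight pairs in ten; and the 1,3-dioxolan-2-yl member keeps the lower reaction energy from B3LYP-D3(BJ)/def2-SVP to ωB97M-V/def2-TZVP.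

How often such an estimate holds was counted on some computed cases of the class; for further cases it may hold less often.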